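Which groups sit on and next to the reacting atoms as drawn? The step is `C[C:2](=O)[O:4]/[C:5](C)=[N:6]/c1ccco1>>C[C:2](=O)[N:6](c1ccco1)[C:5](C)=[O:4]`. As drawn, from left to right, this step is a Mumm rearrangement.

C2 is the carbonyl carbon of an acetyl group: it bears a methyl group and a doubly bonded oxygen, and its third neighbour is O4. O4 bridges C2 and C5. C5 bears a second methyl group and is double-bonded to N6. N6 carries a furan ring, joined through the ring carbon next to the ring oxygen. That ring has five atoms, four carbons and one oxygen. The reactant has no hydrogen on N6 or O4, and no formal charge anywhere.

Which bonds change between these atoms? Four are involved: one forms, one breaks, and two change their order. N6-C2 forms. O4-C2 breaks, so the acetyl group of C2 passes from oxygen to nitrogen. C5-O4 rises to a double bond, and C5-N6 drops to a single bond.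

What is new in the product? N6 now bears three carbon neighbours: C2, C5 and the furan ring carbon. O4 is now the carbonyl oxygen of C5, so two acetyl groups share one nitrogen, and the molecule is an imide.

What stays as drawn? C2 keeps its methyl group and its doubly bonded oxygen, C5 keeps its methyl group, and the furan ring appears unchanged on both sides. No atom joins or leaves, so the two molecules are isomers.

Geometries from B3LYP-D3(BJ)/def2-SVP; on them electronic energies in the gas phase, barriers from the reactant at its lowest located minimum. The barrier of this step: 22.8 kcal/mol at M06-2X/def2-TZVP; 19.6 kcal/mol at ωB97M-V/def2-TZVP; the move, -3.2 kcal/mol. Of its class 96 steps are computed alike: for them that move has a median of -2.5 kcal/mol, and eight of ten lie between -2.9 kcal/mol and -2.1 kcal/mol: this step lies under the lower end of that span. Add the class's median to a barrier at M06-2X/def2-TZVP: in eight of ten or more of these steps the sum lay within 0.4 kcal/mol of the barrier at ωB97M-V/def2-TZVP; on a next step of the class allow for as much. This step's own sum, 20.3 kcal/mol, misses its barrier at ωB97M-V/def2-TZVP by 0.7 kcal/mol: more than the allowance; taken as it is, the barrier at M06-2X/def2-TZVP misses that at ωB97M-V/def2-TZVP by 3.2 kcal/mol; this step is one of the 96 steps counted.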